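Read the groups off the drawing first: `FC(F)[C:9]#[N+:6][S-:4].C[C:2](C)=[CH:5]OC(F)(F)F>>C[C:2]1(C)[S:4][N:6]=[C:9](C(F)F)[C@H:5]1OC(F)(F)F`. A difluoromethyl group sits on C9, which is joined to N6, and N6 is joined to S4. N6 carries a formal plus charge and S4 a formal minus charge. The alkene has two methyl groups on C2, while C5 carries one hydrogen and the trifluoromethoxy group. Two bonds must form, C9-C5 and S4-C2, while C5-C2 drops to a single bond and C9-N6 drops from a triple to a double bond. The product is a five-membered ring that holds sulfur, nitrogen and three carbons.

As drawn, from left to right, this step is a 1,3-dipolar cycloaddition of a nitrile sulfide to an alkene.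

The forecaster reasoned that the difluoromethyl group on C9 would pull density out of the dipole and speed the reaction. It expected the two methyl groups on C2 and the trifluoromethoxy group on C5 to add to the cost. For the overall energy, the forecaster reasoned that two new single bonds would replace two pi bonds, and that the nitrile sulfide would start high in energy with a weak nitrogen-sulfur link. It expected the step to run downhill, and it thought a carbon-sulfur bond and the quaternary ring carbon would temper the gain.

The level is ωB97M-V/def2-TZVP//B3LYP-D3(BJ)/def2-SVP in the gas phase and the energies are given in electronic energy, unless something else is named; a barrier is counted from the separated molecules. For this step the climb comes to a 9.7 kcal/mol barrier in electronic energy above the separated molecules at ωB97M-V/def2-TZVP//B3LYP-D3(BJ)/def2-SVP in the gas phase. As to the height of this climb, the blind forecast of 13.0 kcal/mol for the barrier in electronic energy above the separated molecules at ωB97M-V/def2-TZVP//B3LYP-D3(BJ)/def2-SVP in the gas phase lies 3.3 kcal/mol over the calculated value.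

The same saddle point can be counted from another place. The calculation then gives a 17.3 kcal/mol barrier in electronic energy above the complex of the two partners at ωB97M-V/def2-TZVP//B3LYP-D3(BJ)/def2-SVP in the gas phase. Counted from the complex of the two partners the barrier in electronic energy at B3LYP-D3(BJ)/def2-SVP in the gas phase is 10.1 kcal/mol higher than counted from the separated molecules. Keep basis-set superposition in mind: with a double-zeta basis, partners that sit close use each other's basis functions, so the complex and the saddle point both come out a few kcal/mol too low relative to the separated molecules.

The next thing to vary is the method. Keeping the structures of the saddle point and of the minima on both sides as B3LYP-D3(BJ)/def2-SVP gave them, the barrier in electronic energy above the separated molecules in the gas phase is 4.3 kcal/mol at B3LYP-D3(BJ)/def2-SVP, 8.4 kcal/mol at M06-2X/6-311+G(d,p), 8.2 kcal/mol at PBE0-D3(BJ)/def2-TZVP and 9.7 kcal/mol at ωB97M-V/def2-TZVP. Read as a shift, going from B3LYP-D3(BJ)/def2-SVP to M06-2X/6-311+G(d,p)//B3LYP-D3(BJ)/def2-SVP, in electronic energy in the gas phase, raises the barrier, counted from the separated molecules, by 4.1 kcal/mol. In the same way, going from B3LYP-D3(BJ)/def2-SVP to PBE0-D3(BJ)/def2-TZVP//B3LYP-D3(BJ)/def2-SVP, in electronic energy in the gas phase, raises the barrier, counted from the separated molecules, by 3.9 kcal/mol.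

Solvent comes last. In the calculation, going from the gas phase to a conductor-like polarizable continuum model of acetonitrile at B3LYP-D3(BJ)/def2-SVP, in electronic energy, raises the barrier, counted from the separated molecules, by 2.0 kcal/mol. With a second model of that solvent, going from the gas phase to the SMD (solvation model based on density) continuum model of acetonitrile at B3LYP-D3(BJ)/def2-SVP, in electronic energy, raises the barrier, counted from the separated molecules, by 2.4 kcal/mol. Then comes a second solvent: going from the gas phase to the SMD (solvation model based on density) continuum model of toluene at B3LYP-D3(BJ)/def2-SVP, in electronic energy, raises the barrier, counted from the separated molecules, by 2.0 kcal/mol.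

Now to where the step leads. The path ends with a reaction energy of -47.8 kcal/mol in electronic energy between the minima at the two ends of the path at ωB97M-V/def2-TZVP//B3LYP-D3(BJ)/def2-SVP in the gas phase. The two sides also show a reaction energy of -56.8 kcal/mol in electronic energy between the separate, relaxed molecules of the two sides at ωB97M-V/def2-TZVP//B3LYP-D3(BJ)/def2-SVP in the gas phase. The blind forecast of -42.0 kcal/mol for the reaction energy in electronic energy between the separate, relaxed molecules of the two sides at ωB97M-V/def2-TZVP//B3LYP-D3(BJ)/def2-SVP in the gas phase lies 14.8 kcal/mol over the calculated value.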